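`C[N:7]1[C:6](=[O:1])[C:5](=[O:9])[CH:3]=[C:4]1c1ccc(Br)cc1`

Take the five-membered ring as drawn. N7 carries a methyl group. Its neighbour C4 carries a bromophenyl ring and a double bond to C3, and C3 has only a hydrogen. The other two ring atoms, C5 and C6, are adjacent carbonyl carbons: C5 holds O9, while C6 holds O1 and is the one bonded to N7. That makes C6 the atom to watch, with nitrogen on one side and a second carbonyl on the other.

The step runs `C[N:7]1[C:6](=[O:1])[C:5](=[O:9])[CH:3]=[C:4]1c1ccc(Br)cc1>>C/[N:7]=[C:4](\c1ccc(Br)cc1)[CH:3]=[C:5]=[O:9].[C-:6]#[O+:1]`. As drawn, from left to right, this step is a loss of carbon monoxide from a pyrrole-2,3-dione to an imidoylketene.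

Two bonds break, N7-C6 and C6-C5, and C6 leaves with O1 as carbon monoxide. In the open chain left behind, N7-C4 rises to a double bond, C5-C3 rises to a double bond and C3-C4 drops to a single bond, while in the carbon monoxide C6-O1 rises to a triple bond.

The saddle point and the minima on both sides were optimised at B3LYP-D3(BJ)/def2-SVP in gas phase, and each other level here is a single point on those geometries. How high is the barrier to this loss of carbon monoxide, and what does the same saddle point give at other levels?

For what comes next, energies are given in electronic energy at B3LYP-D3(BJ)/def2-SVP in the gas phase, unless something else is named, and a barrier is counted from the reactant at its lowest located minimum. The ring faces a 45.2 kcal/mol barrier in electronic energy above the reactant at its lowest located minimum at B3LYP-D3(BJ)/def2-SVP in the gas phase. A single point brings a 43.2 kcal/mol barrier in electronic energy above the reactant at its lowest located minimum at B3LYP/6-31G(d)//B3LYP-D3(BJ)/def2-SVP in the gas phase. The second single point brings a 45.0 kcal/mol barrier in electronic energy above the reactant at its lowest located minimum at M06-2X/6-31G(d)//B3LYP-D3(BJ)/def2-SVP in the gas phase.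

Now the two sides of the reaction, with the ring on one side and the open chain plus carbon monoxide on the other. The calculation arrives at a reaction energy in electronic energy between the separate, relaxed molecules of the two sides at B3LYP-D3(BJ)/def2-SVP in the gas phase that comes to 41.9 kcal/mol. The first single point gives a reaction energy in electronic energy between the separate, relaxed molecules of the two sides at B3LYP/6-31G(d)//B3LYP-D3(BJ)/def2-SVP in the gas phase that comes to 35.9 kcal/mol. The second gives a reaction energy in electronic energy between the separate, relaxed molecules of the two sides at M06-2X/6-31G(d)//B3LYP-D3(BJ)/def2-SVP in the gas phase that comes to 36.5 kcal/mol.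

Anyone reading a barrier in a paper needs to know which level stands behind it. How far does each single-point barrier lie from the one at the level of the geometry? Set against B3LYP-D3(BJ)/def2-SVP, B3LYP/6-31G(d)//B3LYP-D3(BJ)/def2-SVP lowers the barrier, counted from the reactant at its lowest located minimum, by 2.0 kcal/mol, both in electronic energy in the gas phase. Set against B3LYP-D3(BJ)/def2-SVP, M06-2X/6-31G(d)//B3LYP-D3(BJ)/def2-SVP moves the barrier, counted from the reactant at its lowest located minimum, by 0.2 kcal/mol, which counts as about the same, both in electronic energy in the gas phase.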